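In `CC(=O)[N-:8]/[N+:9](C)=[N:7]/C.CO[C:3](C)=[CH2:2]>>CO[C@:3]1(C)[N:7](C)[N:9](C)[N:8](C(C)=O)[CH2:2]1`, N8 carries an acetyl group and a formal negative charge, N9 carries a methyl group and a formal positive charge, and N7 carries a methyl group. N9 is the middle atom of the chain. On the alkene, C3 bears a methoxy group and a methyl group, while C2 is a bare methylene end. The step drawn here, read from left to right, is a 1,3-dipolar cycloaddition of an azimine to an alkene.

Which bonds change? N7-C3 forms and N8-C2 forms. N7-N9 drops to a single bond, and C3-C2 drops to a single bond. The product holds a ring of five atoms, three of them nitrogen and two of them carbon.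

How high should the climb be? From the structures one would expect the methoxy group to push electron density onto C2. The acetyl group should make N8 the electron-poor end of the dipole. N7 should then be the nucleophilic end, and C3 should be able to bear positive charge. The forecaster reasoned that this pairing should keep the barrier down.

How far down should the step go? The forecaster judged the azimine a high-energy species. It expected two new sigma bonds to replace one carbon-carbon pi bond and the weak delocalization of the dipole. The two weak nitrogen-nitrogen single bonds of the ring should count against the gain, but the forecaster concluded that the step should be strongly exothermic.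

Now to the energies: the level is ωB97M-V/def2-TZVP//B3LYP-D3(BJ)/def2-SVP in the gas phase and the energies are given in electronic energy, unless something else is named; a barrier is counted from the separated molecules. The calculation finds a barrier of 18.3 kcal/mol in electronic energy above the separated molecules at ωB97M-V/def2-TZVP//B3LYP-D3(BJ)/def2-SVP in the gas phase. The blind forecast of 13.0 kcal/mol for the barrier in electronic energy above the separated molecules at ωB97M-V/def2-TZVP//B3LYP-D3(BJ)/def2-SVP in the gas phase was 5.3 kcal/mol too low.

What becomes of that number when the kind of energy changes? With the zero-point term the saddle point stands at a barrier of 19.8 kcal/mol in electronic energy with zero-point energy above the separated molecules at ωB97M-V/def2-TZVP//B3LYP-D3(BJ)/def2-SVP in the gas phase. Enthalpy brings a barrier of 19.0 kcal/mol in enthalpy above the separated molecules at ωB97M-V/def2-TZVP//B3LYP-D3(BJ)/def2-SVP in the gas phase. Free energy brings a barrier of 34.1 kcal/mol in free energy (harmonic, 1 atm) above the separated molecules at ωB97M-V/def2-TZVP//B3LYP-D3(BJ)/def2-SVP in the gas phase. A second treatment of the low modes brings a barrier of 34.0 kcal/mol in free energy (low modes after Grimme, 1 atm) above the separated molecules at ωB97M-V/def2-TZVP//B3LYP-D3(BJ)/def2-SVP in the gas phase.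

The standard state of a free energy for dissolved molecules is the reference concentration at which every species is taken to stand, in place of a reference pressure. That change of reference brings a barrier of 32.2 kcal/mol in free energy (harmonic, 1 M) above the separated molecules at ωB97M-V/def2-TZVP//B3LYP-D3(BJ)/def2-SVP in the gas phase. Its partner with the other treatment of the low modes has a barrier of 32.1 kcal/mol in free energy (low modes after Grimme, 1 M) above the separated molecules at ωB97M-V/def2-TZVP//B3LYP-D3(BJ)/def2-SVP in the gas phase.

What do other levels make of the same structures? On the geometries optimised at B3LYP-D3(BJ)/def2-SVP, the saddle point's and those of the minima on both sides, the barrier in electronic energy above the separated molecules in the gas phase comes to 9.7 kcal/mol at B3LYP-D3(BJ)/def2-SVP, 18.7 kcal/mol at M06-2X/def2-TZVP, 12.9 kcal/mol at ωB97X-D/def2-SVP, 19.2 kcal/mol at ωB97X-D/def2-TZVP and 18.3 kcal/mol at ωB97M-V/def2-TZVP. Three shifts measure these against the level of the geometry. First, set against B3LYP-D3(BJ)/def2-SVP, ωB97X-D/def2-SVP//B3LYP-D3(BJ)/def2-SVP raises the barrier, counted from the separated molecules, by 3.2 kcal/mol, both in electronic energy in the gas phase. Next, set against B3LYP-D3(BJ)/def2-SVP, M06-2X/def2-TZVP//B3LYP-D3(BJ)/def2-SVP raises the barrier, counted from the separated molecules, by 9.0 kcal/mol, both in electronic energy in the gas phase. Finally, set against B3LYP-D3(BJ)/def2-SVP, ωB97X-D/def2-TZVP//B3LYP-D3(BJ)/def2-SVP raises the barrier, counted from the separated molecules, by 9.5 kcal/mol, both in electronic energy in the gas phase.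

What does a surrounding continuum do to the barrier? Going from the gas phase to the SMD (solvation model based on density) continuum model of toluene at B3LYP-D3(BJ)/def2-SVP, in electronic energy, raises the barrier, counted from the separated molecules, by 1.6 kcal/mol. Going from the gas phase to a conductor-like polarizable continuum model of toluene at B3LYP-D3(BJ)/def2-SVP, in electronic energy, raises the barrier, counted from the separated molecules, by 2.5 kcal/mol. Going from the gas phase to the SMD (solvation model based on density) continuum model of acetonitrile at B3LYP-D3(BJ)/def2-SVP, in electronic energy, raises the barrier, counted from the separated molecules, by 4.0 kcal/mol. Going from the gas phase to a conductor-like polarizable continuum model of acetonitrile at B3LYP-D3(BJ)/def2-SVP, in electronic energy, raises the barrier, counted from the separated molecules, by 4.5 kcal/mol.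

Where does the step lead? The step shows a reaction energy of -44.0 kcal/mol in electronic energy between the separate, relaxed molecules of the two sides at ωB97M-V/def2-TZVP//B3LYP-D3(BJ)/def2-SVP in the gas phase. The blind forecast of -36.0 kcal/mol for the reaction energy in electronic energy between the separate, relaxed molecules of the two sides at ωB97M-V/def2-TZVP//B3LYP-D3(BJ)/def2-SVP in the gas phase was 8.0 kcal/mol too high. The path has a reaction energy of -29.7 kcal/mol in electronic energy between the minima at the two ends of the path at ωB97M-V/def2-TZVP//B3LYP-D3(BJ)/def2-SVP in the gas phase. The path also has a reaction energy of -25.9 kcal/mol in electronic energy between the minima at the two ends of the path at B3LYP-D3(BJ)/def2-SVP in the gas phase.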